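`CCOC[CH2:8][N+:7]#[C-:2]`

What can a careful reader say from the drawing alone? Start at C8, a methylene carbon. It carries N7 on one side, and on the other it is joined to a second methylene carbon, which is bound to the oxygen of an ethoxy group. That oxygen therefore stands two carbons away from N7. N7 bears the formal positive charge and C2 the formal negative charge, the two atoms are joined by a triple bond, and C2 has no other neighbour. The reactant is `[C-]#[N+]CCOCC` and the product is `CCOCCC#N`. In labelled form the step is `CCOC[CH2:8][N+:7]#[C-:2]>>CCOC[CH2:8][C:2]#[N:7]`.

The step drawn here, read from left to right, is a rearrangement of an isocyanide to a nitrile.

Comparing the two sides of the drawing, C8-C2 forms and C8-N7 breaks. The triple bond between N7 and C2 is drawn on both sides, and the ethoxy chain stands unchanged on both sides. What can be claimed from the structures stops there.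

A sceptic now has to ask what remains open. How high is the barrier? Where on the path does the transition state lie? Do C8-C2 and C8-N7 change together, or one after the other? And how far apart do the two ends of the path stand in energy? Each of these questions needs a number, and each number needs its terms stated.

Barriers are counted from the minimum at the reactant end of the path; unless something else is named they are given in electronic energy, in the gas phase, at B3LYP-D3(BJ)/def2-SVP. The bond orders are of Wiberg's kind, in the IAO basis and the charges are IAO charges.

The thing to pin down now is where C8 stands between N7 and C2.

At 2% of the stretch of the path in which the bonds change the electronic energy at B3LYP-D3(BJ)/def2-SVP in the gas phase is 18.8 kcal/mol above the minimum at the reactant end of the path, with C8-C2 at 2.29 Å (bond order 0.06), C8-N7 at 1.48 Å (0.92).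

Next the top of the climb needs locating: where on the path does it stand, how high is it, and what do the atoms look like there?

The transition state lies at 57% of the stretch of the path in which the bonds change. Judged by how far the bond changes have come, the transition state is central.

Look again at C8 and its two neighbours, this time at the top.

At 57% of the stretch of the path in which the bonds change the electronic energy at B3LYP-D3(BJ)/def2-SVP in the gas phase is 43.8 kcal/mol above the minimum at the reactant end of the path, with C8-C2 at 1.81 Å (bond order 0.54), C8-N7 at 1.87 Å (0.44).

The height of the climb comes out as a barrier of 43.8 kcal/mol in electronic energy above the minimum at the reactant end of the path at B3LYP-D3(BJ)/def2-SVP in the gas phase, beside a barrier of 38.1 kcal/mol in electronic energy above the minimum at the reactant end of the path at ωB97M-V/def2-TZVP//B3LYP-D3(BJ)/def2-SVP in the gas phase.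

That leaves the question of how the two bonds move relative to each other. A single point on the path cannot answer it, and it has to be put to each bond separately.

C8-C2 reaches half of its change at 58% of the stretch of the path in which the bonds change, and C8-N7 reaches half of its change at 51% of that stretch. Along the path the bonds change in one stage.

One more look is needed, further along the stretch, at what still links C8 to N7 and how firmly C2 is held.

At 76% of the stretch of the path in which the bonds change the electronic energy at B3LYP-D3(BJ)/def2-SVP in the gas phase is 37.8 kcal/mol above the minimum at the reactant end of the path, with C8-C2 at 1.67 Å (bond order 0.79), C8-N7 at 2.04 Å (0.21).

The point at 76% of that stretch is not the path's end: its energy stands 58.2 kcal/mol above the minimum at the product end of the path. The calculation assigns the step a -20.4 kcal/mol reaction energy in electronic energy between the minima at the two ends of the path at B3LYP-D3(BJ)/def2-SVP in the gas phase.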